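Read the groups off the drawing: an imine nitrogen and a primary amide group sit on one carbon that also bears two methyl groups: `C/[CH:9]=[N:2]\[C:7](C)(C)[C:5](N)=O>>C/[CH:9]=[N+:2](/[C:5](N)=O)[C-:7](C)C`. In this step a carbon-nitrogen bond forms and a carbon-carbon bond breaks; the steps of its class, steps that start from one molecule, taken from two public data sets and computed anew, all share this pattern of bonds between the same elements. For the class it counts which bonds change and which of them share an atom, nothing else in the molecule; no member has more than 10 non-hydrogen atoms.

Which atoms are which? That carbon is C7, the imine nitrogen is N2, and the amide carbon is C5, which bears the carbonyl oxygen and the amino group. N2 is double-bonded to C9, and C9 bears a methyl group and a hydrogen. In the reactant, C5 is bound to C7 and has no bond to N2. Which bonds must change? C5-N2 forms and C7-C5 breaks. What do the reacting atoms look like at the saddle point? C5, C7 and N2 form a three-membered ring there, and C9 lies outside it. And the product? What is new in it is a pair of formal charges: N2 now bears three carbons and a positive charge, and C7, with its two methyl groups and N2 as its neighbours, bears a negative charge.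

One level throughout, B3LYP-D3(BJ)/def2-SVP, gas phase, geometries and harmonic frequencies included; in this class one molecule passes through the saddle point; each barrier is taken from the minimum at the reactant end of the path. The energy that vibrations keep at absolute zero, the zero-point energy, differs between starting point and saddle point: that difference is added to the electronic barrier. -2.4 kcal/mol: that is the correction of this step, whose barrier is 62.0 kcal/mol in electronic energy and 59.6 kcal/mol with zero-point energy. -2.1 kcal/mol is the median correction over 250 of the class's steps, and -3.1 kcal/mol to -1.7 kcal/mol holds four in five of them; the step told here lies inside that range. With only the electronic barrier of a further step in hand: take off 2.1 kcal/mol, keep 1.0 kcal/mol as margin; at least four of five counted steps lay inside. Tried on this step: 62.0 kcal/mol with 2.1 kcal/mol taken off comes to 59.9 kcal/mol; the calculation gives 59.6 kcal/mol: 0.3 kcal/mol off, inside the margin.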